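`[H]/N=[C:1](\[OH:2])[CH:3]=[C:8](N)N`

On C1 of the reactant sit a doubly bonded imine nitrogen and the hydroxyl oxygen O2; the neighbouring C3 bears one hydrogen and is doubly bonded to C8, which carries two amino groups: `[H]/N=[C:1](\[OH:2])[CH:3]=[C:8](N)N>>N=[C:1]=[CH:3][C:8](N)(N)[OH:2]`. A carbon-oxygen bond forms, a carbon-oxygen bond breaks, a carbon-carbon single bond becomes a double bond and a carbon-carbon double bond becomes a single bond: this pattern the step shares with the other members of its class, steps that start from one molecule, all from two public data sets, all recomputed at one level. Of a structure only the changing bonds, and which of them have an atom in common, decide on membership; 10 non-hydrogen atoms is the largest member's size. The reactant is an open chain of three carbon atoms, C1, C3 and C8, with seven non-hydrogen atoms in all and no ring. The product holds the same atoms, differently connected, and the step turns one molecule into an isomer of it. The oxygen O2 changes partner between two carbons linked through C3: C8-O2 forms and C1-O2 breaks. Along the carbon chain, C8-C3 drops to a single bond and C1-C3 rises to a double bond. At the saddle point the reacting atoms O2, C1, C3 and C8 form a ring of four atoms. In the product C1 bears no oxygen and stands between two double bonds, one to the imine nitrogen and one to C3, while C8 is a saturated carbon bearing the hydroxyl group beside its two amino groups. Both barriers count from the minimum at the reactant end of the path, at B3LYP-D3(BJ)/def2-SVP, with geometries and harmonic frequencies of that level, as an ideal gas at 298.15 K and 1 atm; in this class one molecule passes through the saddle point. Three terms lead from the electronic barrier to the free energy of activation: zero-point energy, thermal enthalpy, and minus the temperature times the entropy, each as a change. This step has an electronic barrier of 56.7 kcal/mol; in free energy it stands at 53.6 kcal/mol: a correction of -3.1 kcal/mol. Taken alone the entropy term amounts to -0.1 kcal/mol; with one molecule, translation is kept and rotation nearly so, and what changes is vibration. -2.2 kcal/mol is the median correction over 284 of the class's steps, and -3.3 kcal/mol to -0.7 kcal/mol holds four in five of them; the step told here lies inside that range. A margin of 1.5 kcal/mol around the electronic barrier less 2.2 kcal/mol took in at least four in five of these steps: keep it for a further step. Here: 56.7 kcal/mol less 2.2 kcal/mol leaves 54.5 kcal/mol, against 53.6 kcal/mol computed: 0.9 kcal/mol apart, inside the margin.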